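`COC[C:5](C(C)C)=[O+:8][BH3-:1]`

Which bonds have to be made and broken among H1, B1 and C5 is read from the reaction `COC[C:5](C(C)C)=[O+:8][BH3-:1]>>COC[C@@H:5](C(C)C)[O:8][BH2:1]`. The step drawn here, read from left to right, is a hydride shift from boron to carbon in the Lewis adduct of a borane and a carbonyl compound. The reactant is the adduct of borane with a ketone whose carbonyl carbon C5 bears a methoxymethyl group and an isopropyl group. In it, C5 is double-bonded to O8, O8 is bonded to B1 and carries a formal positive charge, and B1 carries H1, two further hydrogens and a formal negative charge. The product is a neutral alkoxyborane, with B1 bearing two hydrogens and O8. H1-C5 is the new bond, and B1-H1 is lost: H1 passes from B1 to C5. C5-O8 drops to a single bond. C5 in the product holds four different substituents, the former H1, O8, the isopropyl group and the methoxymethyl group, and is drawn as a stereocentre of one configuration. The geometries come from B3LYP-D3(BJ)/def2-SVP and stay the same at both levels; electronic energies in the gas phase are used throughout; each reaction energy is taken between the reactant and the product, each at its lowest located minimum. This step's reaction energy is -31.9 kcal/mol at B3LYP-D3(BJ)/def2-SVP and -31.4 kcal/mol at B3LYP-D3(BJ)/def2-TZVP, a shift of +0.5 kcal/mol. Among the 253 steps counted for this class, shifts run from +0.3 kcal/mol to +1.5 kcal/mol in eight cases of ten, with a median of +1.1 kcal/mol; this step, one of those counted, lies inside that span. With a further step of this class in hand, the estimate of the reaction energy at B3LYP-D3(BJ)/def2-TZVP is the value at B3LYP-D3(BJ)/def2-SVP plus 1.1 kcal/mol, allowing 0.8 kcal/mol, that span's farthest reach from its median; the margin is on the shift between the two levels alone, not on how accurate either level is. On this step: -31.9 kcal/mol plus 1.1 kcal/mol gives -30.8 kcal/mol; the value computed at B3LYP-D3(BJ)/def2-TZVP is -31.4 kcal/mol, a gap of 0.6 kcal/mol, inside the margin.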